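`C/[N:1]=[N+:3](\C)[N-:7]C1CC1.FC(F)[C:9]#[CH:6]>>C[N:1]1[N:3](C)[N:7](C2CC2)[C:9](C(F)F)=[CH:6]1`

`C/[N:1]=[N+:3](\C)[N-:7]C(=O)C(F)(F)F.FC(F)[C:9]#[CH:6]>>C[N:1]1[N:3](C)[N:7](C(=O)C(F)(F)F)[C:9](C(F)F)=[CH:6]1`

Taken from left to right as drawn, the one reaction is a 1,3-dipolar cycloaddition of an azimine to an alkyne and so is the other.

Same in both reactions: the alkyne on the left-hand side, with a triple bond between C6 and C9, hydrogen on C6 and a difluoromethyl group on C9. Also the same is the azimine chain it meets, three nitrogens in a row. There is a double bond between N1 and N3, a single bond between N3 and N7, a positive formal charge on N3 and a negative one on N7, and N1 and N3 each carry a methyl group.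

The right-hand side is one molecule in each reaction, a five-membered ring running N1, N3, N7, C9, C6. Two bonds are new there, for both members alike: N1-C6 and N7-C9. No drawn connection is lost outright. N1-N3 drops to a single bond, C6-C9 goes from triple to double, and the formal charges on N3 and N7 are gone.

Now the one changed group, the substituent on N7. In the cyclopropyl member it is a cyclopropyl group, attached through a carbon of its three-membered ring. In the trifluoroacetyl member it is a trifluoroacetyl group, attached through its carbonyl carbon, which bears a trifluoromethyl group. Either group sits directly on N7 on both sides, so right on an atom whose bonds change: the charged end of the chain on the left, a ring atom bonded to C9 on the right.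

At neither level is a structure relaxed again: reactants and products stand as optimised at B3LYP-D3(BJ)/def2-SVP; what is compared throughout is the electronic reaction energy in the gas phase; two reaction energies within 1.0 kcal/mol of each other are too close to call; otherwise the more negative one is named as the lower; right-hand side less left-hand side, taken between the separate, relaxed molecules of the two sides: that is either member's reaction energy.

For the reaction energy at B3LYP-D3(BJ)/def2-SVP the calculation returns -61.6 kcal/mol for the cyclopropyl member and -69.6 kcal/mol for the trifluoroacetyl member: the trifluoroacetyl member is lower in reaction energy by 8.0 kcal/mol.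

The cyclopropyl member's reaction energy at B3LYP-D3(BJ)/def2-TZVP amounts to -52.0 kcal/mol, the trifluoroacetyl member's to -57.5 kcal/mol: a difference of 5.5 kcal/mol, and the trifluoroacetyl member lies lower.

The trifluoroacetyl member's reaction energy less the cyclopropyl member's equals the energy of an exchange on paper, in which the trifluoroacetyl member's reaction runs forwards and the cyclopropyl member's backwards.

Between B3LYP-D3(BJ)/def2-SVP and B3LYP-D3(BJ)/def2-TZVP the shifts in reaction energy are +9.6 kcal/mol for the cyclopropyl member, +12.1 kcal/mol for the trifluoroacetyl member: the difference goes from -8.0 kcal/mol to -5.5 kcal/mol, a change of 2.5 kcal/mol.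

In this class, where 570 pairs of 377 reactions are counted, one reaction energy shifts by 9.5 kcal/mol and a pair's difference by 1.1 kcal/mol (median sizes); in eight pairs out of ten the difference changes by 1.8 kcal/mol at most; a lower member can be named at B3LYP-D3(BJ)/def2-SVP in 447 pairs: at B3LYP-D3(BJ)/def2-TZVP the same member is lower in 411, the other in none, and the call is too close in 36; this pair is part of that count.

If the pair is a new one of this class, take the difference as it stands at B3LYP-D3(BJ)/def2-SVP and use that value at B3LYP-D3(BJ)/def2-TZVP: eight pairs out of ten stay within 1.8 kcal/mol; the lower member stays the lower in 411 of 447 pairs that can be ranked; one reaction energy alone shifts by 9.5 kcal/mol in the median, at least double the 1.1 kcal/mol of a difference; the accuracy of either level is not what these counts test.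

Held against that rule, this pair's difference changes by 2.5 kcal/mol, outside the rule's 1.8 kcal/mol; and the trifluoroacetyl member keeps the lower reaction energy from B3LYP-D3(BJ)/def2-SVP to B3LYP-D3(BJ)/def2-TZVP.

How often such an estimate holds was counted on some computed cases of the class; for further cases it may hold less often.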